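What first meets the eye is the reaction itself, `C[O:9][CH2:8][CH:3](N)[C:5](N)=O>>C[O:9][CH:3](N)[CH2:8][C:5](N)=O`. C3 carries the amino group and the amide carbon C5, and C8 carries the methoxy oxygen O9. In the product C3 holds the amino group and the methoxy oxygen, and C8 holds the amide carbon. Read from these drawings, C3-C5 and C8-O9 break, while C8-C5 and C3-O9 form.

The forecaster thought first of a swap of two substituents between two adjacent saturated carbons. It reasoned that C5 would leave C3 for C8 while O9 would leave C8 for C3. The forecaster judged this a dyotropic rearrangement with all four bond changes in one event. It pictured both migrating groups bridging the bond between those two carbons in a four-center arrangement. The forecaster argued that a suprafacial double shift of this kind would be orbitally unfavorable. Neither group was thought to be a heavy, polarizable atom or a cation-stabilizing fragment able to lower the cost. The forecaster expected the amide carbon to be a poor bridging group because its shift would be that of an electron-poor carbon with no strong help. The methoxy oxygen should bridge somewhat better through a lone pair, but the carbon migration should carry the cost. The amino group on C3 might ease positive character developing at that carbon as C5 departs. From these considerations the forecaster inferred a definite figure for the barrier.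

The forecaster judged reactant and product to be isomers of closely similar stability, so the saddle point should sit roughly midway. The forecaster expected the breaking C3-C5 bond to be stretched well past a normal single bond. The breaking C8-O9 bond should stretch too as the oxygen bridges.

The energies come first among the computed results. The level is ωB97M-V/def2-TZVP//B3LYP-D3(BJ)/def2-SVP in the gas phase and the energies are given in electronic energy, unless something else is named; a barrier is counted from the minimum at the reactant end of the path. The step as a whole carries a reaction energy of -4.9 kcal/mol in electronic energy between the minima at the two ends of the path at ωB97M-V/def2-TZVP//B3LYP-D3(BJ)/def2-SVP in the gas phase. At this level the product lies further below the reactant than the forecast of closely similar stability suggested. On the geometries optimised at B3LYP-D3(BJ)/def2-SVP, the saddle point's and those of the minima on both sides, the barrier in electronic energy above the minimum at the reactant end of the path in the gas phase comes to 89.6 kcal/mol at B3LYP-D3(BJ)/def2-SVP, 96.4 kcal/mol at M06-2X/def2-TZVP and 94.4 kcal/mol at ωB97M-V/def2-TZVP. The blind forecast of 62.0 kcal/mol for the barrier in electronic energy above the minimum at the reactant end of the path at ωB97M-V/def2-TZVP//B3LYP-D3(BJ)/def2-SVP in the gas phase came out 32.4 kcal/mol too low.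

The geometry of the saddle point is the next question. The optimised structure has a single imaginary frequency of 856i cm-1. The breaking carbon-carbon bond shows a C3-C5 distance of 1.54 Å at the reactant end of the path and a C3-C5 distance of 2.22 Å at the transition state. The forecast of 2.15 Å for C3-C5 came out 0.07 Å too short, which counts as a hit. The breaking carbon-oxygen bond shows a C8-O9 distance of 1.41 Å at the reactant end of the path and a C8-O9 distance of 2.01 Å at the transition state. The forecast of 1.95 Å for C8-O9 came out 0.06 Å too short, which counts as a hit. The incoming carbon-carbon bond stands at a C8-C5 distance of 1.96 Å, and the path ends with a C8-C5 distance of 1.53 Å at the product end of the path. The incoming carbon-oxygen bond stands at a C3-O9 distance of 2.35 Å at the transition state, and the path ends with a C3-O9 distance of 1.42 Å at the product end of the path.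

The motion across the saddle point can be divided among the same four bonds. Of the stretching of the four forming and breaking bonds in the imaginary mode, C8-C5 makes up 47%. Of the stretching of the four forming and breaking bonds in the imaginary mode, C8-O9 makes up 40%. Of the stretching of the four forming and breaking bonds in the imaginary mode, C3-C5 makes up 9%. Of the stretching of the four forming and breaking bonds in the imaginary mode, C3-O9 makes up 4%.

The atoms at the four corners of the ring can be followed as well. Charges are IAO charges and bond orders are Wiberg bond orders in the IAO basis, at B3LYP-D3(BJ)/def2-SVP. The oxygen O9 bears a charge of -0.39 e on O9 at the reactant end of the path, and the saddle point gives a charge of -0.66 e on O9 at the transition state. The methylene carbon C8 bears a charge of -0.03 e on C8 at the reactant end of the path, and the saddle point gives a charge of -0.15 e on C8 at the transition state. The carbon C3, with its amino group, bears a charge of -0.04 e on C3 at the reactant end of the path, and the saddle point gives a charge of 0.11 e on C3 at the transition state. The amide carbon C5 bears a charge of 0.42 e on C5 at the reactant end of the path, and the saddle point gives a charge of 0.35 e on C5 at the transition state.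

How far each bond has come remains to be settled. The bond order of C8-O9 at the transition state, 0.29, is larger than that of C3-C5, 0.21. The bond order of C3-O9 at the transition state, 0.14, is smaller than that of C8-C5, 0.42. By these bond orders taken together, the guess that the methoxy oxygen would bridge better than the amide carbon does not hold. C3-C5 has covered 77% of the way to its product bond order at the transition state, and C8-O9 has covered 72% of the way to its product bond order. On the forming side, C8-C5 has covered 43% of the way to its product bond order, and C3-O9 has covered 14% of the way to its product bond order. Along the reaction coordinate, along the path C3-C5 changes before C3-O9, and along the path C8-O9 changes before C3-O9. The four forming and breaking bonds have made 52% of their change in bond order on average at the transition state. The blind forecast that the transition state would be central holds: the saddle point is central.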